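`NC(=O)[C:4]1=[CH:8][CH2:2][CH2:3]1>>NC(=O)[C:4]([CH:8]=[CH2:2])=[CH2:3]`

`O=C(C(F)(F)F)[C:4]1=[CH:8][CH2:2][CH2:3]1>>O=C(C(F)(F)F)[C:4]([CH:8]=[CH2:2])=[CH2:3]`

One class holds both reactions shown: taken from left to right as drawn, either one is an electrocyclic ring opening of a cyclobutene.

One group is swapped between the two structures: the carbamoyl member carries a carbamoyl group where the trifluoroacetyl member carries a trifluoroacetyl group. On the left of each reaction stands a cyclobutene, a four-membered carbon ring with one double bond in it, and the group hangs on one of the two doubly bonded ring carbons. On the right stands an open-chain diene with two methylene ends, and the group hangs on an inner carbon of the chain. Going round the ring by the labels gives C4, C8, C2, C3 and back to C4, with the double bond at C8-C4. In both reactions C2-C3 breaks, so the ring is gone on the right. C8-C4 drops to a single bond. C2-C8 rises to a double bond, and C4-C3 rises to a double bond. On both sides the group is bonded to C4, so it sits on an atom whose bonds change: C4 is an end of C8-C4 and of C4-C3. Seen from the bond that breaks, the group sits one atom off, on the neighbour of C3.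

Neither kind of energy has structures of its own: structures and harmonic frequencies are those of B3LYP-D3(BJ)/def2-SVP; lower means further towards the negative; at 1.0 kcal/mol or less apart, two reaction energies are too close to call; only the kind of energy changes; level and medium stay B3LYP-D3(BJ)/def2-SVP and the gas phase; right-hand side less left-hand side, taken between the reactant and the product, each at its lowest located minimum: that is either member's reaction energy; free energy is meant at 298.15 K, with each molecule as an ideal gas at 1 atm. Taken in electronic energy, the reaction energy is -8.2 kcal/mol in the carbamoyl member's case and -4.3 kcal/mol in the trifluoroacetyl member's; the carbamoyl member's reaction energy is the lower of the two, by 3.9 kcal/mol. The carbamoyl member has a reaction energy of -8.9 kcal/mol in free energy, the trifluoroacetyl member one of -4.9 kcal/mol, so that the carbamoyl member lies 4.0 kcal/mol lower. Subtracting the carbamoyl member's reaction energy from the trifluoroacetyl member's gives the energy of a formal exchange: the trifluoroacetyl member's reaction forwards, the carbamoyl member's backwards. The carbamoyl member's reaction energy shifts by -0.7 kcal/mol between electronic energy and free energy; the trifluoroacetyl member's shifts by -0.6 kcal/mol: the difference goes from +3.9 kcal/mol to +4.0 kcal/mol, a change of 0.1 kcal/mol. In this class, where 177 pairs of 120 reactions are counted, by size, reaction energies shift by 1.2 kcal/mol in the median and differences change by 0.4 kcal/mol; eight in ten differences change by no more than 0.7 kcal/mol; ranking is possible in electronic energy for 114 pairs: in free energy the ranking comes out the same in 108, opposite in none, too close to call in 6; this pair was itself counted. For one more pair from the class, take the difference in free energy to be its value in electronic energy: within 0.7 kcal/mol of that value eight times out of ten; of the 114 ranked pairs the ranking survives in 108; for a single reaction energy the median shift is 1.2 kcal/mol, two times the difference's 0.4 kcal/mol or more; the counts compare one setting with the other and give no verdict on the harmonic treatment. In this pair the difference changes by 0.1 kcal/mol, within the rule's 0.7 kcal/mol; the ranking is the same both times: the carbamoyl member lies lower in electronic energy and in free energy.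

How often such an estimate holds was counted on some computed cases of the class; for further cases it may hold less often.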